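Let us put the two partners on the board and read them as drawn. The first is `N#C[C:6]#[N+:1][O-:3]`: a chain in which C6 is triply bonded to N1, N1 carries a formal positive charge and O3 a formal negative one, and a cyano group sits on C6. The second is `CC(C)/[CH:5]=[CH:7]/[N+](=O)[O-]`: an alkene in which C5 bears an isopropyl group and C7 bears a nitro group, the two groups on opposite sides of the double bond. The product is `CC(C)[C@H:5]1[O:3][N:1]=[C:6](C#N)[C@@H:7]1[N+](=O)[O-]`, a ring of five atoms made of C5, O3, N1, C6 and C7.

What has to happen to get there? Two bonds form. C6-C7 forms, joining the carbon with the cyano group to the carbon with the nitro group. O3-C5 forms, joining the oxygen end to the carbon with the isopropyl group. Inside the partners, C6-N1 drops to a double bond and C7-C5 drops to a single bond. The reacting atoms form a ring of five atoms at the transition state.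

We have three questions. How many stages does the path have? Where on it does the transition state lie? And how high is the climb?

On the number of stages, the calculation finds that the path has a single stage. To talk about how far a bond has come we need a convention: bond orders are Wiberg bond orders in the IAO basis. With that in hand, judged by how far the bond changes have come, the transition state is early, and the transition state lies at 31% of the stretch of the path in which the bonds change.

Now we need energies, and again a convention comes with them: energies are given in electronic energy at B3LYP-D3(BJ)/def2-SVP in the gas phase, unless something else is named, and a barrier is counted from the complex of the two partners. The climb then comes out as a barrier in electronic energy above the complex of the two partners at B3LYP-D3(BJ)/def2-SVP in the gas phase that comes to 16.7 kcal/mol. Beside it we write the single-point result on the same geometry, a barrier in electronic energy above the complex of the two partners at ωB97M-V/def2-TZVP//B3LYP-D3(BJ)/def2-SVP in the gas phase that comes to 18.4 kcal/mol.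

Let us walk along the path beyond the saddle point and keep our eyes on the two contacts that close the ring, carbon to carbon on one side, oxygen to carbon on the other. We pick the middle of the stretch, where the computed structure says this about the two contacts: 50% into the stretch of the path in which the bonds change, the electronic energy at B3LYP-D3(BJ)/def2-SVP in the gas phase stands at 11.8 kcal/mol above the complex of the two partners; C6-C7 is 1.98 Å long (bond order 0.56), O3-C5 is 2.15 Å long (0.42).

Each of the two new bonds also has its own marker along the stretch. For the carbon-carbon contact, C6-C7 is half changed at 46% of the stretch of the path in which the bonds change. For the oxygen-carbon contact, O3-C5 is half changed at 53% of that stretch.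

What remains is the product end. There we look at whether the two distances have reached the lengths of ordinary single bonds in a ring, and at where the energy stands relative to our zero. Close to the end of the stretch the ring looks like this: 96% into the stretch of the path in which the bonds change, the electronic energy at B3LYP-D3(BJ)/def2-SVP in the gas phase stands at 24.0 kcal/mol below the complex of the two partners; C6-C7 is 1.54 Å long (bond order 0.95), O3-C5 is 1.67 Å long (0.79).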